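The reactant `C[N:9]1[C:3](=O)[CH2:7][C@@H:6]1c1ccoc1` holds a four-membered ring. In it, N9 carries a methyl group and is bonded to C3, the carbonyl carbon. C6 carries a furan ring and one hydrogen, and it is bonded to N9 and to C7. C7 is a methylene group that links C6 to C3.

On the other side stand `C[N:9]=[C:3]=O` and `[CH2:7]=[CH:6]c1ccoc1`. C7-C3 breaks and C6-N9 breaks. C7-C6 rises to a double bond, and N9-C3 rises to a double bond. As drawn, from left to right, this step is a [2+2] cycloreversion of a beta-lactam to an alkene and an isocyanate.

The saddle point of this step and the minima on both sides were optimised at B3LYP-D3(BJ)/def2-SVP, and every other level here is a single point on those geometries. What height does the saddle point have at the geometry's own level? What does each single point give for it? How far does each stand from the geometry's own number? Unless something else is named, an energy here is an electronic energy at B3LYP-D3(BJ)/def2-SVP in the gas phase, and a barrier is counted from the reactant at its lowest located minimum.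

Take the geometry's own level to begin with. The calculation arrives at a barrier of 46.5 kcal/mol in electronic energy above the reactant at its lowest located minimum at B3LYP-D3(BJ)/def2-SVP in the gas phase.

What do the single points give for this same saddle point? Two of them share a basis set. The first of these brings a barrier of 43.7 kcal/mol in electronic energy above the reactant at its lowest located minimum at B3LYP/6-31G(d)//B3LYP-D3(BJ)/def2-SVP in the gas phase. The second brings a barrier of 52.1 kcal/mol in electronic energy above the reactant at its lowest located minimum at M06-2X/6-31G(d)//B3LYP-D3(BJ)/def2-SVP in the gas phase. The remaining two levels each have a basis set of their own. One of them brings a barrier of 51.8 kcal/mol in electronic energy above the reactant at its lowest located minimum at ωB97X-D/6-311+G(d,p)//B3LYP-D3(BJ)/def2-SVP in the gas phase. The other brings a barrier of 51.2 kcal/mol in electronic energy above the reactant at its lowest located minimum at ωB97M-V/def2-TZVP//B3LYP-D3(BJ)/def2-SVP in the gas phase.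

What about the two ends of the step? The geometry's own level has a reaction energy in electronic energy between the separate, relaxed molecules of the two sides at B3LYP-D3(BJ)/def2-SVP in the gas phase that comes to 16.7 kcal/mol. The pair that shares a basis set brings a reaction energy in electronic energy between the separate, relaxed molecules of the two sides at B3LYP/6-31G(d)//B3LYP-D3(BJ)/def2-SVP in the gas phase that comes to 11.8 kcal/mol, and then a reaction energy in electronic energy between the separate, relaxed molecules of the two sides at M06-2X/6-31G(d)//B3LYP-D3(BJ)/def2-SVP in the gas phase that comes to 21.1 kcal/mol. The remaining two levels bring a reaction energy in electronic energy between the separate, relaxed molecules of the two sides at ωB97X-D/6-311+G(d,p)//B3LYP-D3(BJ)/def2-SVP in the gas phase that comes to 19.5 kcal/mol, and then a reaction energy in electronic energy between the separate, relaxed molecules of the two sides at ωB97M-V/def2-TZVP//B3LYP-D3(BJ)/def2-SVP in the gas phase that comes to 18.0 kcal/mol.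

That leaves the shift of the barrier at each single point, taken in the same order. Within the pair that shares a basis set, going from B3LYP-D3(BJ)/def2-SVP to B3LYP/6-31G(d)//B3LYP-D3(BJ)/def2-SVP, in electronic energy in the gas phase, lowers the barrier, counted from the reactant at its lowest located minimum, by 2.8 kcal/mol. For the second of that pair, going from B3LYP-D3(BJ)/def2-SVP to M06-2X/6-31G(d)//B3LYP-D3(BJ)/def2-SVP, in electronic energy in the gas phase, raises the barrier, counted from the reactant at its lowest located minimum, by 5.6 kcal/mol. Next in line, going from B3LYP-D3(BJ)/def2-SVP to ωB97X-D/6-311+G(d,p)//B3LYP-D3(BJ)/def2-SVP, in electronic energy in the gas phase, raises the barrier, counted from the reactant at its lowest located minimum, by 5.3 kcal/mol. Finally, going from B3LYP-D3(BJ)/def2-SVP to ωB97M-V/def2-TZVP//B3LYP-D3(BJ)/def2-SVP, in electronic energy in the gas phase, raises the barrier, counted from the reactant at its lowest located minimum, by 4.6 kcal/mol.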